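`Cl[C:2]#[N+:5][O-:7].c1coc([CH:1]=[S:8])n1`

Student: What happens to the bonds, and in what order, when these two molecules join into one ring?

Tutor: Start with the ring of five atoms in which the bonds change: C2, N5 and O7 from one molecule, C1 and S8 from the other. Here is the step as drawn: `Cl[C:2]#[N+:5][O-:7].c1coc([CH:1]=[S:8])n1>>Cl[C:2]1=[N:5][O:7][C@@H:1](c2ncco2)[S:8]1`. The step drawn here, read from left to right, is a 1,3-dipolar cycloaddition of a nitrile oxide to a thiocarbonyl group.

Take the left side one molecule at a time. In `Cl[C:2]#[N+:5][O-:7]`, C2 bears the chlorine and a triple bond to N5, and N5 bears O7, which carries the negative charge. In `c1coc([CH:1]=[S:8])n1`, C1 bears a hydrogen and an oxazole ring and is double-bonded to S8. Now look at the right side, `Cl[C:2]1=[N:5][O:7][C@@H:1](c2ncco2)[S:8]1`, and go round the new ring: C2, N5, O7, C1, S8, and back to C2. Two bonds form, C2-S8 and O7-C1. C2-N5 is drawn triple on the left and double on the right, and S8-C1 is drawn double on the left and single on the right. The chlorine stays on C2 and the oxazole ring stays on C1. That is what the drawing can tell you; the rest comes from the calculation.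

We need two conventions for the path. Energies are given in electronic energy at B3LYP-D3(BJ)/def2-SVP in the gas phase, unless something else is named, and a barrier is counted from the complex of the two partners. Charges are IAO charges and bond orders are Wiberg bond orders in the IAO basis.

Now walk the path from the reactant end, keeping your eye on the two new bonds, C2-S8 and O7-C1: at 2% of the stretch of the path in which the bonds change the electronic energy at B3LYP-D3(BJ)/def2-SVP in the gas phase is 2.0 kcal/mol above the complex of the two partners, with C2-S8 at 2.81 Å (bond order 0.07), O7-C1 at 2.77 Å (0.05).

Where does the transition state lie? The transition state lies at 25% of the stretch of the path in which the bonds change.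

How high does it stand? The calculation gives a barrier of 3.4 kcal/mol in electronic energy above the complex of the two partners at B3LYP-D3(BJ)/def2-SVP in the gas phase. Beside it stands a barrier of 5.9 kcal/mol in electronic energy above the complex of the two partners at ωB97M-V/def2-TZVP//B3LYP-D3(BJ)/def2-SVP in the gas phase.

How far have the bonds come at that saddle point? Judged by how far the bond changes have come at the transition state, 18% on average (under 40% early, over 60% late), the transition state is early; the per cent of the stretch says where it lies on the way, which is another measure.

You also asked about order: do C2-S8 and O7-C1 change together or one after the other? Along the path C2-S8 changes before O7-C1. C2-S8 reaches half of its change at 44% of the stretch of the path in which the bonds change, and O7-C1 reaches half of its change at 67% of that stretch. The path runs in one stage.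

Turn back to C2-S8 and O7-C1 once more: at 97% of the stretch of the path in which the bonds change the electronic energy at B3LYP-D3(BJ)/def2-SVP in the gas phase is 30.4 kcal/mol below the complex of the two partners, with C2-S8 at 1.83 Å (bond order 0.98), O7-C1 at 1.55 Å (0.85). The point at 97% of that stretch is not the path's end: its energy stands 5.0 kcal/mol above the minimum at the product end of the path. The step closes its account with a reaction energy in electronic energy between the minima at the two ends of the path at B3LYP-D3(BJ)/def2-SVP in the gas phase that comes to -35.4 kcal/mol. For steps of this kind the more reliable ωB97M-V/def2-TZVP puts the reaction energy about 10 kcal/mol lower than B3LYP-D3(BJ)/def2-SVP does, which would make it about -45 kcal/mol for this step.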